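For the step `[H]/N=[CH:6]/[O:1][CH2:3][O:5]CC>>[O:1]=[CH2:3].[H]/N=[CH:6]/[O:5]CC`, what happens at the reacting atoms, and what is to be allowed for on the barrier of a next step of its class? The reactant `[H]/N=[CH:6]/[O:1][CH2:3][O:5]CC` is an open chain with a methylene carbon, C3, set between two oxygens. O1 links C3 to C6, the carbon of a formimidate unit: C6 carries one hydrogen and a double bond to a nitrogen, and that nitrogen bears one hydrogen. O5 links C3 to an ethyl group. By its class are meant the steps of two public data sets, computed anew, that share its pattern of bonds formed, broken and changed in order between the same elements. As drawn, every atom of the reactant is neutral, and each of the two oxygens has two single bonds. C6 and O5 stand at the two ends of the four-atom stretch C6, O1, C3, O5, with no bond between them in the reactant. Four bonds change, and all four lie among these atoms. C6-O5 forms. C6-O1 breaks. C3-O5 breaks. C3-O1 rises to a double bond. The carbon-nitrogen double bond is drawn alike on both sides of the reaction, and the ethyl group stays on O5. At the saddle point the reacting atoms form a ring of four atoms. One molecule gives two, both neutral as drawn: formaldehyde `[CH2:3]=[O:1]`, in which C3 bears O1 and its two hydrogens, and ethyl formimidate `[H]/N=[CH:6]/[O:5]CC`, in which C6 bears O5 in place of O1. On geometries from B3LYP-D3(BJ)/def2-SVP throughout: electronic energies in the gas phase, with barriers from the minimum at the reactant end of the path. The barrier of this step: 63.1 kcal/mol at M06-2X/def2-TZVP; 61.2 kcal/mol at ωB97M-V/def2-TZVP; the move, -1.9 kcal/mol. Its class, 112 steps computed alike, has a median of -3.6 kcal/mol for that change, with eight of ten from -5.0 kcal/mol to -2.8 kcal/mol: this step lies over the upper end of that span. A next step of this class computed alike: its barrier at M06-2X/def2-TZVP plus the class's median, give or take 1.4 kcal/mol, is what to expect at ωB97M-V/def2-TZVP: it held in eight of ten or more of these steps. For this step the sum is 59.5 kcal/mol and the barrier at ωB97M-V/def2-TZVP 61.2 kcal/mol: 1.7 kcal/mol apart, outside the allowance; without the median added the miss is 1.9 kcal/mol; this step is itself among the 112 steps counted.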